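`CO[c:8]1nc[cH:5][n:4][n:3]1.Brc1ccc(C[C:6]#[CH:9])cc1`

Two bonds have to be made, C8-C6 and C5-C9, and two have to be broken, C8-N3 and N4-C5, in `CO[c:8]1nc[cH:5][n:4][n:3]1.Brc1ccc(C[C:6]#[CH:9])cc1>>CO[c:8]1nc[cH:5][cH:9][c:6]1Cc1ccc(Br)cc1.[N:4]#[N:3]`.

The step drawn here, read from left to right, is a Diels-Alder reaction of a triazine or pyridazine with an alkyne in which dinitrogen leaves in the same kinetic step.

From the saddle point the path followed at this level leads down to the aromatic ring and dinitrogen and passes the bicyclic adduct's geometry without stopping at a minimum.

What is the ring molecule? `CO[c:8]1nc[cH:5][n:4][n:3]1` is a six-membered ring of three nitrogen and three carbon atoms. N3 and N4 are neighbours in it, and the remaining nitrogen carries no label. C8 carries a methoxy group and is bonded to N3 and to the unlabelled nitrogen. C5 carries a hydrogen and is bonded to N4 and to the unlabelled ring carbon. C8 and C5 stand opposite each other across the ring.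

What is its partner? `[CH:9]#[C:6]Cc1ccc(Br)cc1` ends in a carbon-carbon triple bond between C6 and C9. C9 carries a hydrogen. C6 carries a methylene group, and this methylene is joined to a benzene ring with a bromine at the opposite ring position.

What becomes of N3 and N4? They leave the ring still bonded to each other, as dinitrogen, `[N:4]#[N:3]`, and N3-N4 is a triple bond there.

What is new in the other product? `CO[c:8]1nc[cH:5][cH:9][c:6]1Cc1ccc(Br)cc1` has a six-membered ring with one nitrogen, a pyridine, in which C6 and C9 stand where N3 and N4 stood, and C6-C9 is a ring bond. The methoxy group on C8 and the bromobenzyl group on C6 now sit on neighbouring ring atoms, and C5 and C9 each bear a hydrogen.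

In the steps of this class two molecules meet at the saddle point; either barrier is a height above the separated molecules; energies, harmonic frequencies and geometries are from B3LYP-D3(BJ)/def2-SVP, gas phase.

Vibrations keep half a quantum each even at absolute zero: the zero-point energy; its change on the way to the saddle point goes into the barrier.

This step's correction, +0.8 kcal/mol, is the barrier with zero-point energy, 20.5 kcal/mol, less the electronic barrier, 19.7 kcal/mol.

A median correction of +0.8 kcal/mol comes from 296 counted steps of the class; the range +0.5 kcal/mol to +1.1 kcal/mol covers four of five; the step told here lies inside that range.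

With 0.8 kcal/mol added, the electronic barrier met the barrier with zero-point energy within 0.3 kcal/mol in at least four of five counted steps; the same serves for a further step of the class.

19.7 kcal/mol plus 0.8 kcal/mol makes 20.5 kcal/mol; computed: 20.5 kcal/mol; the gap, 0.0 kcal/mol, lies inside the margin.

How often such an estimate holds was counted on some computed cases of the class; for further cases it may hold less often.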